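You asked: when this nitrone with its ethyl group meets nitroethylene, how high is the barrier on each of the ways the two can join?

Let us start with the drawings. One starting molecule is `CC/[CH:3]=[N+:5](/C)[O-:1]`. Here C3 carries an ethyl group and one hydrogen and is doubly bonded to N5, and N5 carries a methyl group and the negatively charged O1. The other starting molecule is `O=[N+]([O-])[CH:6]=[CH2:9]`. Here C6 carries the nitro group and one hydrogen, and C9 is a plain methylene end.

The reacting ends are C3 and O1 on one side, C6 and C9 on the other. Two bonds must form, and a ring of five atoms closes. There are two ways to pair the ends. In one, C3-C9 and O1-C6 form: `CC/[CH:3]=[N+:5](/C)[O-:1].O=[N+]([O-])[CH:6]=[CH2:9]>>CC[C@H:3]1[N:5](C)[O:1][C@H:6]([N+](=O)[O-])[CH2:9]1`. In the other, C3-C6 and O1-C9 form: `CC/[CH:3]=[N+:5](/C)[O-:1].O=[N+]([O-])[CH:6]=[CH2:9]>>CC[C@H:3]1[N:5](C)[O:1][CH2:9][C@H:6]1[N+](=O)[O-]`. The path names tell you where the nitro-bearing C6 ends up: bonded to oxygen in the substituted carbon at oxygen paths, and to carbon in the substituted carbon at carbon paths. Each pairing comes in an endo and an exo form, which gives four paths from the same two molecules.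

Before any number, what might one expect from the structures alone? The forecaster reasoned that the nitrone would be the electron-rich molecule and that the nitro group would make the alkene electron-poor. It reasoned that the filled orbital of the nitrone and the empty orbital of the alkene would dominate. It expected the empty orbital to sit mostly on C9 and the filled orbital to be largest on O1. The forecaster judged that O1 with C9 and C3 with C6 would be the better-matched pairing, and that the two substituted carbon at carbon paths would have the lower barriers. The forecaster argued that endo would push the nitro group close to the methyl group on N5, and that exo should have the lower barrier in that pair. For the other pair the forecaster thought that the nitro oxygens would lie near the positive nitrogen in the endo form, and that endo would have the lower barrier there.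

Unless something else is named, barriers are counted from the separated molecules and given in electronic energy, in the gas phase, at ωB97M-V/def2-TZVP//B3LYP-D3(BJ)/def2-SVP. The blind forecast that the barriers would rise in the order the exo substituted carbon at carbon path, the endo substituted carbon at carbon path, the endo substituted carbon at oxygen path and the exo substituted carbon at oxygen path does not hold: in rising order of the barrier in electronic energy above the separated molecules at ωB97M-V/def2-TZVP//B3LYP-D3(BJ)/def2-SVP in the gas phase: the endo substituted carbon at carbon path, 5.2 kcal/mol; the exo substituted carbon at carbon path, 6.8 kcal/mol; the endo substituted carbon at oxygen path, 8.6 kcal/mol, and the exo substituted carbon at oxygen path, 8.9 kcal/mol, about the same.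

Take the two paths that join C3 to C6. The endo substituted carbon at carbon path is favoured over the exo substituted carbon at carbon path, of the paths computed. In the calculation, the barrier in electronic energy above the separated molecules at ωB97M-V/def2-TZVP//B3LYP-D3(BJ)/def2-SVP in the gas phase of the exo substituted carbon at carbon path lies 1.6 kcal/mol above that of the endo substituted carbon at carbon path. Between the two endo paths, the barrier in electronic energy above the separated molecules at ωB97M-V/def2-TZVP//B3LYP-D3(BJ)/def2-SVP in the gas phase of the endo substituted carbon at oxygen path lies 3.4 kcal/mol above that of the endo substituted carbon at carbon path.

Now let us follow the paths to their transition states, where the reacting atoms form a ring of five atoms in all four cases. How far have the forming bonds come there? Bond orders are Wiberg bond orders in the IAO basis and charges are IAO charges, at B3LYP-D3(BJ)/def2-SVP. Start with the substituted carbon at oxygen paths. The two forming bonds have made 36% of their change in bond order on average at the transition state of the endo substituted carbon at oxygen path, and the two forming bonds have made 36% of their change in bond order on average at the transition state of the exo substituted carbon at oxygen path. The transition state of the endo substituted carbon at oxygen path is early, and the transition state of the exo substituted carbon at oxygen path is early. Within each of these two, the forming bonds can be compared directly. At the transition state of the endo substituted carbon at oxygen path, O1-C6 is less advanced than C3-C9, and at the transition state of the exo substituted carbon at oxygen path, C3-C9 is further along than O1-C6. These two transition states come with a synchronicity of 0.68 at the transition state of the endo substituted carbon at oxygen path and a synchronicity of 0.74 at the transition state of the exo substituted carbon at oxygen path.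

Turn now to the substituted carbon at carbon paths. The two forming bonds have made 41% of their change in bond order on average at the transition state of the exo substituted carbon at carbon path, and the two forming bonds have made 41% of their change in bond order on average at the transition state of the endo substituted carbon at carbon path. The transition state of the exo substituted carbon at carbon path is central, and the transition state of the endo substituted carbon at carbon path is central. This pair comes with a synchronicity of 0.79 at the transition state of the exo substituted carbon at carbon path and a synchronicity of 0.81 at the transition state of the endo substituted carbon at carbon path.

Now the products. In rising order of the reaction energy in electronic energy between the separate, relaxed molecules of the two sides at ωB97M-V/def2-TZVP//B3LYP-D3(BJ)/def2-SVP in the gas phase: the endo substituted carbon at oxygen path, -37.8 kcal/mol; the exo substituted carbon at oxygen path, -35.4 kcal/mol; the endo substituted carbon at carbon path, -33.6 kcal/mol; the exo substituted carbon at carbon path, -31.8 kcal/mol.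

Does the reaction energy go along with the barrier here?

Among the four paths, in four of the five pairs that differ in both, the lower barrier in electronic energy above the separated molecules at ωB97M-V/def2-TZVP//B3LYP-D3(BJ)/def2-SVP in the gas phase goes with the higher reaction energy between the separate, relaxed molecules of the two sides, in the other one with the lower.

Next come the charges on C3. The substituted carbon at oxygen paths show C3 with a charge of -0.03 e at the transition state of the endo substituted carbon at oxygen path and C3 with a charge of -0.02 e at the transition state of the exo substituted carbon at oxygen path. The substituted carbon at carbon paths show C3 with a charge of 0.01 e at the transition state of the exo substituted carbon at carbon path and C3 with a charge of 0.00 e at the transition state of the endo substituted carbon at carbon path.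

Does the charge on C3 at the transition state go along with the barrier?

Among the four paths, in every pair that differs in both, the lower barrier in electronic energy above the separated molecules at ωB97M-V/def2-TZVP//B3LYP-D3(BJ)/def2-SVP in the gas phase goes with the more positive charge on C3 at the transition state; in two further pairs the barrier differs though that charge does not.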